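Read as drawn, the case pairs two small molecules, `[O:6]=[CH:1]O` and `[NH2:3][CH2:8][CH2:4]O`. In the first, C1 carries a hydroxyl group and a hydrogen, and it is doubly bonded to O6. In the second, a chain of two methylene carbons links two heteroatoms: C4 carries a hydroxyl group, while C8 carries the amino nitrogen N3, and N3 bears the hydrogen H3. The step as drawn is `O[CH:1]=[O:6].O[CH2:4][CH2:8][NH2:3]>>O[CH:1]([OH:6])[CH2:4]O.[NH:3]=[CH2:8]`. On the right-hand side, C1 holds two hydroxyl groups and is joined to C4, which keeps its own hydroxyl group, and the second molecule is the small imine `[CH2:8]=[NH:3]`. The bookkeeping is therefore plain. Two bonds form, C4-C1 and H3-O6, and two break, C4-C8 and N3-H3. C8-N3 rises to a double bond, and C1-O6 drops to a single bond. At the transition state the reacting atoms form a ring of six atoms, running O6, C1, C4, C8, N3, H3.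

From these structures alone, the forecaster judged the step to be a group transfer of the ene type with a saturated partner. It reasoned that this partner had no pi bond to give up cheaply. The forecaster argued that a full carbon-carbon sigma bond would have to break. The new bond would go to a carbonyl carbon that should be a poor target, since the hydroxyl group on C1 would feed electron density into the carbonyl. The forecaster concluded that the step should cost considerably more than a true ene reaction. It also reasoned that the products would lie uphill, and that the transition state should therefore resemble them. The forecaster pictured C4 loosening its bond to C8 in order to reach C1, so C4-C8 cleavage was expected to run ahead of C4-C1 formation. A single passage through one transition state was expected, with no plateau resembling an intermediate.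

The calculation can now be followed along the path. For the energies that come next, barriers are counted from the complex of the two partners; unless something else is named they are given in electronic energy, in the gas phase, at B3LYP-D3(BJ)/def2-SVP. Bond orders are Wiberg bond orders in the IAO basis.

A first look at the ring comes from a point on the climb. At 50% of the stretch of the path in which the bonds change the electronic energy at B3LYP-D3(BJ)/def2-SVP in the gas phase is 68.2 kcal/mol above the complex of the two partners, with C4-C1 at 2.45 Å (bond order 0.09), H3-O6 at 1.77 Å (0.07), C4-C8 at 2.33 Å (0.57), N3-H3 at 1.02 Å (0.82).

Where along the path does the transition state lie? The transition state comes at 70% of the stretch of the path in which the bonds change. The ring atoms are again the place to look. At 70% of the stretch of the path in which the bonds change the electronic energy at B3LYP-D3(BJ)/def2-SVP in the gas phase is 80.9 kcal/mol above the complex of the two partners, with C4-C1 at 2.13 Å (bond order 0.45), H3-O6 at 1.45 Å (0.23), C4-C8 at 2.55 Å (0.22), N3-H3 at 1.11 Å (0.65). For the step as a whole, the calculation assigns an 80.9 kcal/mol barrier in electronic energy above the complex of the two partners at B3LYP-D3(BJ)/def2-SVP in the gas phase. Beside it stands an 87.0 kcal/mol barrier in electronic energy above the complex of the two partners at ωB97M-V/def2-TZVP//B3LYP-D3(BJ)/def2-SVP in the gas phase. On the height of the climb, the blind forecast of 62.0 kcal/mol for the barrier in electronic energy above the complex of the two partners at B3LYP-D3(BJ)/def2-SVP in the gas phase came out 18.9 kcal/mol too low. As to the placing of the saddle point, the blind forecast that the transition state would be late does not hold: judged by how far the bond changes have come, the transition state is central. Among the two carbon-carbon bonds at this point, C4-C8 is further along than C4-C1 at the transition state. For the migrating hydrogen, at the transition state, N3-H3 and H3-O6 are about equally far along.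

The sequence of events comes next, beginning with the bonds to the migrating hydrogen. Along the path C4-C8 changes before H3-O6, and along the path N3-H3 lags behind C4-C8. In figures, C4-C8 reaches half of its change at 56% of the stretch of the path in which the bonds change, while N3-H3 reaches half of its change at 75% of that stretch. The pair of carbon-carbon bonds is a separate matter. The blind forecast that C4-C8 would change before C4-C1 along the path has the numbers leaning in its favour: they put C4-C8 ahead, though not by enough on every measure for a firm call. The forecast that the path would run in one stage holds: the path runs in one stage.

The final point to inspect lies at the close of that stretch, with the same four bonds as the subject. At 100% of the stretch of the path in which the bonds change the electronic energy at B3LYP-D3(BJ)/def2-SVP in the gas phase is 44.1 kcal/mol above the complex of the two partners, with C4-C1 at 1.66 Å (bond order 0.90), H3-O6 at 0.99 Å (0.71), C4-C8 at 2.75 Å (0.01), N3-H3 at 1.64 Å (0.15). At 100% of that stretch the path is not yet at its end: the energy there lies 21.8 kcal/mol above the minimum at the product end of the path. The step carries a reaction energy of 22.3 kcal/mol in electronic energy between the minima at the two ends of the path at B3LYP-D3(BJ)/def2-SVP in the gas phase.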